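`C1CC1[C:9]#[N+:3][CH2-:8].C[C:5](C)=[N:4]C(F)(F)F`

C9-C5 and C8-N4 are the two bonds to make in `C1CC1[C:9]#[N+:3][CH2-:8].C[C:5](C)=[N:4]C(F)(F)F>>C[C:5]1(C)[C:9](C2CC2)=[N:3][CH2:8][N:4]1C(F)(F)F`. C5-N4 drops to a single bond along the way, and C9-N3 drops from a triple to a double bond. The product holds a five-membered ring.

Before asking anything about the change, look at the partners. The one shared by both members is `C1CC1[C:9]#[N+:3][CH2-:8]`: C9 carries the cyclopropyl ring and is triple-bonded to N3, and N3 is bonded to C8, a methylene end with a formal negative charge. The other partner is `C[C:5](C)=[N:4]C(F)(F)F`: C5 carries two methyl groups and is double-bonded to N4, and N4 carries the trifluoromethyl group. In the second member this partner is `C[C:5](C)=[N:4]CC#N`, with the cyanomethyl group on N4. Nothing else differs.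

Where does that put the change? The varied group sits directly on N4, and N4 is itself an end of a new bond. C5, the end of the other new bond, is the neighbour of N4.

A careful reader wants four things established: how high each barrier is, how far each new bond has come at each transition state, what charge sits on C5 and on N4, and where each step ends. Take the barrier now, with its terms stated: unless something else is named, barriers are counted from the separated molecules and given in electronic energy, in the gas phase, at ωB97M-V/def2-TZVP//B3LYP-D3(BJ)/def2-SVP. In the calculation, going from the trifluoromethyl member to the cyanomethyl member raises the barrier in electronic energy above the separated molecules at ωB97M-V/def2-TZVP//B3LYP-D3(BJ)/def2-SVP in the gas phase by 4.2 kcal/mol, from 0.1 kcal/mol to 4.3 kcal/mol.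

A barrier describes the whole step, and the step has two new bonds. Looking inside it calls for a definition: the bond orders are of Wiberg's kind, in the IAO basis and the charges are IAO charges, at B3LYP-D3(BJ)/def2-SVP.

The group stands on N4. How far has C8-N4 come in each member? The share of its change in bond order that C8-N4 has made at the transition state of the cyanomethyl member, 21%, is larger than that at the transition state of the trifluoromethyl member, 13%.

Is that the bond that has moved on in either member, or is it the other one? At the transition state of the trifluoromethyl member, C9-C5 is further along than C8-N4, and at the transition state of the cyanomethyl member, C8-N4 is less advanced than C9-C5.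

What about C9-C5 itself, and the two atoms of the shared partner that take part? The two members are about the same in the share of its change in bond order that C9-C5 has made, the charge on C9 and the charge on C8, all at the transition state.

That leaves the atoms of the double bond in the varied partner. At C5, the charge on C5 at the transition state of the cyanomethyl member, 0.17 e, is more negative than that at the transition state of the trifluoromethyl member, 0.20 e. At N4, the charge on N4 at the transition state of the cyanomethyl member, -0.38 e, is more positive than that at the transition state of the trifluoromethyl member, -0.43 e.

Where on the path do these saddle points lie? The transition state is early in both members.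

And where does each step end? The reaction energy in electronic energy between the separate, relaxed molecules of the two sides at ωB97M-V/def2-TZVP//B3LYP-D3(BJ)/def2-SVP in the gas phase for the cyanomethyl member, -66.0 kcal/mol, is higher than that for the trifluoromethyl member, -68.3 kcal/mol.

One check remains for a sceptic: what do the two barriers look like with the method that produced the geometries? The barrier in electronic energy above the separated molecules at B3LYP-D3(BJ)/def2-SVP in the gas phase for the cyanomethyl member, 0.5 kcal/mol, is higher than that for the trifluoromethyl member, -3.0 kcal/mol.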